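Read off `CC(C)[C@]1(C)C[C@@H:1]2[CH:2]=[N:9][C@H:5]1[N:8]=[N:6]2>>CC(C)[C@]1(C)C[CH:1]=[CH:2][N:9]=[CH:5]1.[N:6]#[N:8]`, the reacting carbons C1 and C5 each carry one hydrogen; C5 has a quaternary carbon next to it, bearing a methyl and an isopropyl group, and C1 has a methylene next to it. As drawn, from left to right, this step is a retro-Diels-Alder loss of dinitrogen from the bicyclic adduct of an azine and an alkene. The reactant is a bicycle with C1 and C5 as bridgeheads, joined by three bridges of two atoms each: the methylene with the quaternary carbon, C2 and N9 with a double bond between them, and N6 and N8 with a double bond between them. C1 is bonded to N6 and C2, and C5 to N8 and N9. Two bonds break, C1-N6 and N8-C5, and N6-N8 rises to a triple bond as dinitrogen leaves. What remains is a single six-membered ring: C1-C2 rises to a double bond, C5-N9 rises to a double bond, and N9-C2 drops to a single bond. Geometries from B3LYP-D3(BJ)/def2-SVP; on them electronic energies in the gas phase, barriers from the reactant at its lowest located minimum. +0.3 kcal/mol: by so much this step's barrier moves from B3LYP/def2-SVP, 7.7 kcal/mol, to B3LYP-D3(BJ)/def2-SVP, 8.0 kcal/mol. That move has a median of +0.3 kcal/mol in its class (376 steps computed alike) and runs from +0.1 kcal/mol to +0.6 kcal/mol in eight of ten: this step lies inside that span. A small median move, +0.3 kcal/mol: the allowance is what to mind; the barrier at B3LYP-D3(BJ)/def2-SVP of a next step computed alike is estimated by its barrier at B3LYP/def2-SVP with the class's median added, give or take 0.3 kcal/mol: it held in eight of ten or more of these steps. This step's own barriers, 7.7 kcal/mol at B3LYP/def2-SVP and 8.0 kcal/mol at B3LYP-D3(BJ)/def2-SVP, differ by 0.3 kcal/mol; adding the median gives 8.0 kcal/mol and leaves 0.0 kcal/mol: within the allowance. This step belongs to the 376 steps counted.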